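How high is the barrier of this step, and which of its numbers do I quote?

Let us start from the drawing: `FC(F)(F)/[CH:5]=[CH:6]/[CH:8]=[CH2:7].c1cc(C[CH:9]=[O:3])co1>>FC(F)(F)[C@@H:5]1[CH:6]=[CH:8][CH2:7][O:3][C@@H:9]1Cc1ccoc1`. The trifluoromethyl group sits on C5, one end of the diene, and C7, the other end, is a methylene end. On the second molecule the aldehyde carbon C9 carries a methylene group that links it to a furan ring. Two bonds form, C5-C9 and C7-O3. C9-O3 drops to a single bond, C5-C6 and C8-C7 each drop to a single bond, and C6-C8 rises to a double bond. The product has a six-membered ring that holds O3.

The step drawn here, read from left to right, is a hetero-Diels-Alder reaction of a diene with a heterodienophile.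

The forecaster reasoned that the trifluoromethyl group on C5 should drain electron density from the diene. It reasoned that a simple aliphatic aldehyde should be a poor partner without a Lewis acid. The forecaster concluded that the partners were poorly matched and that the barrier should stand above that of an all-carbon cycloaddition between an unactivated diene and a simple alkene. The forecaster reasoned that trading two pi bonds for two sigma bonds should release energy. It expected less release than from an all-carbon cycloaddition because a strong carbonyl pi bond would have to go.

Now for numbers, and first a convention: unless the sentence names something else, read every energy as electronic energy at ωB97M-V/def2-TZVP on geometries from B3LYP-D3(BJ)/def2-SVP in the gas phase and every barrier as measured from the separated molecules. The calculation gives a 23.5 kcal/mol barrier in electronic energy above the separated molecules at ωB97M-V/def2-TZVP//B3LYP-D3(BJ)/def2-SVP in the gas phase. The blind forecast of 33.0 kcal/mol for the barrier in electronic energy above the separated molecules at ωB97M-V/def2-TZVP//B3LYP-D3(BJ)/def2-SVP in the gas phase came out 9.5 kcal/mol too high.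

That is one saddle point, and we can now change the kind of energy step by step. Zero-point energy brings us to a 26.0 kcal/mol barrier in electronic energy with zero-point energy above the separated molecules at ωB97M-V/def2-TZVP//B3LYP-D3(BJ)/def2-SVP in the gas phase. Enthalpy gives a 24.8 kcal/mol barrier in enthalpy above the separated molecules at ωB97M-V/def2-TZVP//B3LYP-D3(BJ)/def2-SVP in the gas phase. Free energy gives a 40.6 kcal/mol barrier in free energy (harmonic, 1 atm) above the separated molecules at ωB97M-V/def2-TZVP//B3LYP-D3(BJ)/def2-SVP in the gas phase.

The treatment of low modes after Grimme gives each vibration an entropy between that of a harmonic oscillator and that of a free rotor, the softer the vibration the closer to the rotor, while zero-point energy and enthalpy stay harmonic. That treatment yields a 41.1 kcal/mol barrier in free energy (low modes after Grimme, 1 atm) above the separated molecules at ωB97M-V/def2-TZVP//B3LYP-D3(BJ)/def2-SVP in the gas phase. A change of standard state gives a 38.7 kcal/mol barrier in free energy (harmonic, 1 M) above the separated molecules at ωB97M-V/def2-TZVP//B3LYP-D3(BJ)/def2-SVP in the gas phase. The same change with the low-mode treatment gives a 39.2 kcal/mol barrier in free energy (low modes after Grimme, 1 M) above the separated molecules at ωB97M-V/def2-TZVP//B3LYP-D3(BJ)/def2-SVP in the gas phase.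

Next, ask where the count begins. The two partners can first form a complex, and starting there we find a 28.4 kcal/mol barrier in electronic energy above the complex of the two partners at ωB97M-V/def2-TZVP//B3LYP-D3(BJ)/def2-SVP in the gas phase. That same start yields a 33.8 kcal/mol barrier in free energy (harmonic, 1 atm) above the complex of the two partners at ωB97M-V/def2-TZVP//B3LYP-D3(BJ)/def2-SVP in the gas phase. Counted from the complex of the two partners the barrier in electronic energy at B3LYP-D3(BJ)/def2-SVP in the gas phase is 7.0 kcal/mol higher than counted from the separated molecules. One caution: in a basis of this size each partner borrows the other's basis functions once the two are close, which lowers the complex and the transition state by a few kcal/mol against the separated molecules (basis-set superposition).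

Finally, where does the step lead? The path has a -18.6 kcal/mol reaction energy in electronic energy between the minima at the two ends of the path at ωB97M-V/def2-TZVP//B3LYP-D3(BJ)/def2-SVP in the gas phase. The geometry method has a -17.0 kcal/mol reaction energy in electronic energy between the minima at the two ends of the path at B3LYP-D3(BJ)/def2-SVP in the gas phase. The full step has a -26.5 kcal/mol reaction energy in electronic energy between the separate, relaxed molecules of the two sides at ωB97M-V/def2-TZVP//B3LYP-D3(BJ)/def2-SVP in the gas phase. The blind forecast of -14.0 kcal/mol for the reaction energy in electronic energy between the separate, relaxed molecules of the two sides at ωB97M-V/def2-TZVP//B3LYP-D3(BJ)/def2-SVP in the gas phase came out 12.5 kcal/mol too high.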